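The phenyl member as drawn: `c1ccc([C:6]#[N+:1][CH2-:8])cc1.c1cc([C:3]#[CH:5])co1>>c1ccc([C:6]2=[N:1][CH2:8][CH:5]=[C:3]2c2ccoc2)cc1`

The hydrogen member as drawn: `[CH:6]#[N+:1][CH2-:8].c1cc([C:3]#[CH:5])co1>>c1cc([C:3]2=[CH:5][CH2:8][N:1]=[CH:6]2)co1`

Taken from left to right as drawn, the one reaction is a 1,3-dipolar cycloaddition of a nitrile ylide to an alkyne and so is the other.

Single change between the two: C6 carries a phenyl group in the phenyl member and a hydrogen atom in the hydrogen member. Left-hand side of each: two molecules. One is the nitrile ylide, a chain of C6, N1 and C8 with a triple bond from C6 to N1, a formal plus charge on N1 and a formal minus charge on the methylene carbon C8. The other is the alkyne, with a furan ring on C3 and a hydrogen atom on the terminal carbon C5. Right-hand side of each: one neutral molecule with a five-membered ring made of C6, N1, C8, C5 and C3. New on the right, in both members: the bonds C6-C3 and C8-C5. C3-C5 is a triple bond on the left and a double bond on the right. The link from C6 to N1 is likewise triple on the left and double on the right, and the formal charges on N1 and C8 are gone. No pair of atoms bonded on the left is unbonded on the right. The varied group is on C6 on both sides, so it sits directly on an atom whose bonds change: on the left at the carbon end of the triple bond to N1, on the right on a ring carbon that holds the double bond to N1 and the new bond C6-C3.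

The four reaction energies are electronic energies, computed at B3LYP-D3(BJ)/def2-SVP; either member's reaction energy is a difference between the separate, relaxed molecules of the two sides: right-hand side less left-hand side; the structures of reactants and products were optimised once, in the gas phase, and both media use them; two reaction energies within 1.0 kcal/mol of each other are too close to call; otherwise the more negative one is named as the lower.

In the gas phase the phenyl member shows a reaction energy of -90.9 kcal/mol, the hydrogen member one of -92.5 kcal/mol, so that the hydrogen member lies 1.6 kcal/mol lower.

Taken in a conductor-like polarizable continuum model of acetonitrile, the reaction energy is -89.8 kcal/mol in the phenyl member's case and -91.8 kcal/mol in the hydrogen member's: the hydrogen member is lower in reaction energy by 2.0 kcal/mol.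

The difference, the hydrogen member's reaction energy less the phenyl member's, is itself a reaction energy: that of a formal exchange, the hydrogen member's reaction run forwards and the phenyl member's run backwards.

Putting the conductor-like model of acetonitrile in place of the gas phase shifts the phenyl member's reaction energy by +1.1 kcal/mol and the hydrogen member's by +0.7 kcal/mol; the difference reads -1.6 kcal/mol in the gas phase and -2.0 kcal/mol in the conductor-like model of acetonitrile and so changes by 0.4 kcal/mol.

Within the class (175 counted pairs from 187 reactions), this change of medium shifts a reaction energy by 1.0 kcal/mol and the difference within a pair by 0.3 kcal/mol, median sizes; in eight pairs out of ten the difference changes by at most 0.6 kcal/mol; for the 99 pairs that can be ranked in the gas phase, the ranking in the conductor-like model of acetonitrile is the same in 87, reversed in none and too close to call in 12; this pair is part of that count.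

Given a further pair from this class, estimate the difference in the conductor-like model of acetonitrile by the one in the gas phase; eight times out of ten the two lie within 0.6 kcal/mol; in 87 of the 99 ranked pairs the lower member stays the same; for a single reaction energy the median shift is 1.0 kcal/mol, two times the difference's 0.3 kcal/mol or more; the accuracy of the continuum model is not what these counts test.

Carried over unchanged, this pair's difference would be off by 0.4 kcal/mol, within the 0.6 kcal/mol allowed; in the gas phase as in the conductor-like model of acetonitrile, the lower reaction energy belongs to the hydrogen member.

How often such an estimate holds was counted on some computed cases of the class; for further cases it may hold less often.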